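The bonds to be made and broken are read from the step as drawn, `C/[C:4](CC#N)=[S+:9]\[O-:2].CC(=O)[C:6]#[CH:1]>>CC(=O)[C:6]1=[CH:1][O:2][S:9][C@@:4]1(C)CC#N`. Two new bonds are needed. C4-C6 forms, joining the carbon that carries the methyl and cyanomethyl groups to the alkyne carbon that carries the acetyl group. O2-C1 forms, joining the oxygen to the alkyne carbon that carries the hydrogen. No bond is lost outright. C4-S9 drops to a single bond, and C6-C1 drops to a double bond. The drawn product `CC(=O)[C:6]1=[CH:1][O:2][S:9][C@@:4]1(C)CC#N` holds a ring of five atoms: C6, C1, O2, S9 and C4.

The step drawn here, read from left to right, is a 1,3-dipolar cycloaddition of a sulfine (a thiocarbonyl oxide) to an alkyne.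

The saddle point and the minima on both sides were optimised at B3LYP-D3(BJ)/def2-SVP, and each other level named below is a single point on those geometries. At the saddle point the reacting atoms form a ring of five atoms. Three questions stay open for this one case. How high is the barrier at the geometry's own level? What do the two single-point levels give for this saddle point? How far, and in which direction, does each stand from the geometry's own level?

Energies are given in electronic energy at B3LYP-D3(BJ)/def2-SVP in the gas phase, unless something else is named, and a barrier is counted from the separated molecules. For the optimised saddle point, the calculation arrives at a barrier in electronic energy above the separated molecules at B3LYP-D3(BJ)/def2-SVP in the gas phase that comes to 5.5 kcal/mol. One single-point level yields a barrier in electronic energy above the separated molecules at B3LYP/6-31G(d)//B3LYP-D3(BJ)/def2-SVP in the gas phase that comes to 15.6 kcal/mol. The other yields a barrier in electronic energy above the separated molecules at ωB97M-V/def2-TZVP//B3LYP-D3(BJ)/def2-SVP in the gas phase that comes to 17.8 kcal/mol.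

The passage from the two reactants to the ring is a separate question, asked at the same three levels. The geometry's own level gives a reaction energy in electronic energy between the separate, relaxed molecules of the two sides at B3LYP-D3(BJ)/def2-SVP in the gas phase that comes to -71.2 kcal/mol. The first single-point level gives a reaction energy in electronic energy between the separate, relaxed molecules of the two sides at B3LYP/6-31G(d)//B3LYP-D3(BJ)/def2-SVP in the gas phase that comes to -60.5 kcal/mol. The second gives a reaction energy in electronic energy between the separate, relaxed molecules of the two sides at ωB97M-V/def2-TZVP//B3LYP-D3(BJ)/def2-SVP in the gas phase that comes to -58.6 kcal/mol.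

What remains is the distance of each single-point barrier from the geometry's own level. Set against B3LYP-D3(BJ)/def2-SVP, B3LYP/6-31G(d)//B3LYP-D3(BJ)/def2-SVP raises the barrier, counted from the separated molecules, by 10.1 kcal/mol, both in electronic energy in the gas phase. In the same order of levels, set against B3LYP-D3(BJ)/def2-SVP, ωB97M-V/def2-TZVP//B3LYP-D3(BJ)/def2-SVP raises the barrier, counted from the separated molecules, by 12.4 kcal/mol, both in electronic energy in the gas phase.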